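In `[N-:4]=[N+:6]=[O:7].CC[C:1](C(=O)OC)=[CH2:3]>>CC[C@@:1]1(C(=O)OC)[N:4]=[N:6][O:7][CH2:3]1` the bonds to be made are O7-C3 and N4-C1, and no bond breaks outright. As drawn, from left to right, this step is a 1,3-dipolar cycloaddition of nitrous oxide to an alkene. The first reactant is a chain of three atoms, N4, N6 and O7, joined by two double bonds as drawn. N4 at one end carries a formal negative charge, N6 in the middle carries a formal positive charge, and O7 at the other end carries no formal charge. Neither end of the chain bears a substituent. The second reactant is an alkene whose double bond is C3-C1. C3 is a methylene end with two hydrogens. C1 bears no hydrogen: it carries an ethyl group and a methyl ester group, and the carbonyl carbon of the ester is bonded directly to C1. The labels fix the pairing of the atoms: the oxygen end of the chain, O7, bonds to the methylene end, C3, and the nitrogen end, N4, bonds to the substituted carbon, C1. C3-C1 drops to a single bond. O7-N6 drops to a single bond. N4-N6 is drawn as a double bond on both sides of the arrow. No bond within the ethyl group or the ester group changes. The product holds a new five-membered ring of C1, N4, N6, O7 and C3, and it is drawn with no formal charges. C3 now bears O7, and C1 is now a stereocentre that bears N4, C3, the ethyl group and the ester group. Both barriers count from the separated molecules, at B3LYP-D3(BJ)/def2-SVP in the gas phase, with geometries and harmonic frequencies of that level; in this class two molecules meet at the saddle point. Added here is the change in zero-point energy, the energy that a molecule's vibrations keep even at absolute zero. In electronic energy 23.4 kcal/mol, with zero-point energy 24.3 kcal/mol: this reaction's correction comes to +0.9 kcal/mol. 76 reactions counted for the class: a median correction of +0.8 kcal/mol, four in five between +0.5 kcal/mol and +1.1 kcal/mol. Among these reactions a correction of +0.8 kcal/mol brought the electronic barrier to the one with zero-point energy, within a margin of 0.3 kcal/mol, in at least four cases in five. Here: 24.2 kcal/mol by the sum, 24.3 kcal/mol by the calculation: 0.1 kcal/mol apart, inside the margin.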